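`CC(C)/[CH:5]=[S+:8]/[O-:6].COC(=O)OC[C:9]#[CH:7]`

Five atoms make up the ring at the saddle point, C5, S8, O6, C9 and C7, and the step as drawn is `CC(C)/[CH:5]=[S+:8]/[O-:6].COC(=O)OC[C:9]#[CH:7]>>COC(=O)OC[C:9]1=[CH:7][C@H:5](C(C)C)[S:8][O:6]1`. The step drawn here, read from left to right, is a 1,3-dipolar cycloaddition of a sulfine (a thiocarbonyl oxide) to an alkyne. Reading the left side: C5 carries a hydrogen and the isopropyl group and is double-bonded to S8, and S8 carries O6, with the formal plus on S8 and the formal minus on O6. In the other molecule C7 is the terminal carbon with its hydrogen, and C9 carries the methylene that links it to the methyl carbonate. Two bonds form, C5-C7 and O6-C9. On the right side C5-S8 drops to a single bond, and C7-C9, drawn triple on the left, is a double bond in the product.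

The saddle point and the minima on both sides were optimised at B3LYP-D3(BJ)/def2-SVP, and every other level in these notes is a single point on those geometries. Two things are open for me. How high does the saddle point stand above the separated molecules at the geometry's own level? And what does each other level give on those geometries?

Convention from here on: energies are given in electronic energy at B3LYP-D3(BJ)/def2-SVP in the gas phase, unless something else is named, and a barrier is counted from the separated molecules. The calculation has a barrier of 7.6 kcal/mol in electronic energy above the separated molecules at B3LYP-D3(BJ)/def2-SVP in the gas phase. For the whole step it has a reaction energy of -70.5 kcal/mol in electronic energy between the separate, relaxed molecules of the two sides at B3LYP-D3(BJ)/def2-SVP in the gas phase.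

Now the single points, one functional at a time and one basis set after another. What comes out is a barrier of 10.7 kcal/mol in electronic energy above the separated molecules at M06-2X/6-31G(d)//B3LYP-D3(BJ)/def2-SVP in the gas phase, and going from B3LYP-D3(BJ)/def2-SVP to M06-2X/6-31G(d)//B3LYP-D3(BJ)/def2-SVP, in electronic energy in the gas phase, raises the barrier, counted from the separated molecules, by 3.1 kcal/mol. The whole step comes to a reaction energy of -73.7 kcal/mol in electronic energy between the separate, relaxed molecules of the two sides at M06-2X/6-31G(d)//B3LYP-D3(BJ)/def2-SVP in the gas phase.

The next basis set on that functional: how high is the saddle point there? Here the calculation has a barrier of 12.8 kcal/mol in electronic energy above the separated molecules at M06-2X/6-311+G(d,p)//B3LYP-D3(BJ)/def2-SVP in the gas phase, and going from B3LYP-D3(BJ)/def2-SVP to M06-2X/6-311+G(d,p)//B3LYP-D3(BJ)/def2-SVP, in electronic energy in the gas phase, raises the barrier, counted from the separated molecules, by 5.2 kcal/mol. For the two sides of the step I note a reaction energy of -66.7 kcal/mol in electronic energy between the separate, relaxed molecules of the two sides at M06-2X/6-311+G(d,p)//B3LYP-D3(BJ)/def2-SVP in the gas phase.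

One more basis set on that functional, and the same two questions apply. The saddle point stands at a barrier of 18.3 kcal/mol in electronic energy above the separated molecules at M06-2X/def2-TZVP//B3LYP-D3(BJ)/def2-SVP in the gas phase, and going from B3LYP-D3(BJ)/def2-SVP to M06-2X/def2-TZVP//B3LYP-D3(BJ)/def2-SVP, in electronic energy in the gas phase, raises the barrier, counted from the separated molecules, by 10.6 kcal/mol. The two sides of the step come out with a reaction energy of -56.4 kcal/mol in electronic energy between the separate, relaxed molecules of the two sides at M06-2X/def2-TZVP//B3LYP-D3(BJ)/def2-SVP in the gas phase.

The remaining level changes the functional and keeps the basis set of the second single point. What does it give? The saddle point has a barrier of 15.4 kcal/mol in electronic energy above the separated molecules at ωB97X-D/6-311+G(d,p)//B3LYP-D3(BJ)/def2-SVP in the gas phase, and going from B3LYP-D3(BJ)/def2-SVP to ωB97X-D/6-311+G(d,p)//B3LYP-D3(BJ)/def2-SVP, in electronic energy in the gas phase, raises the barrier, counted from the separated molecules, by 7.8 kcal/mol. The whole step closes the notes with a reaction energy of -64.2 kcal/mol in electronic energy between the separate, relaxed molecules of the two sides at ωB97X-D/6-311+G(d,p)//B3LYP-D3(BJ)/def2-SVP in the gas phase.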